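Notes to self on a four-centre fragmentation. What the forecaster could see: the structures, the list of bonds that change, the level and the medium. What it could not see: any number from the calculation.

The step is `C=[CH:8]/[C:6](N)=[CH:3]\[CH:9]=O>>N[C:6]#[CH:3].C=[CH:8][CH:9]=O`. Reading the drawing: the reactant `C=[CH:8]/[C:6](N)=[CH:3]\[CH:9]=O` has the vinyl carbon C8 on C6, which also bears the amino group. C6 is doubly bonded to C3, and C3 carries the formyl carbon C9. On the product side there are two molecules, `[CH:3]#[C:6]N` and `C=[CH:8][CH:9]=O`. Between the two drawings C6-C8 breaks and C9-C3 breaks. C9-C8 forms. C6-C3 is drawn double in the reactant and triple in the product. The four reacting carbons make a ring of four atoms at the saddle point.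

Now the forecast. The forecaster reasoned that a thermal four-centre shift has no favourable cyclic orbital overlap. It reasoned that the bonds to be broken are ordinary single bonds. The forecaster thought that the amino group would help the developing triple-bonded amine only somewhat, and it thought that the aldehyde would offer no special driving force. The forecaster judged that the products would lie high in energy, so it expected a barrier above typical pericyclic values. The forecaster concluded that a transition state with high-lying products should look like those products. It expected C9-C3 to be considerably stretched there, and it expected C9-C8 to stand at about the same distance.

Then the calculation, geometry first. The saddle point shows 1.70 Å for C9-C8 and 2.11 Å for C6-C8 and 1.56 Å for C9-C3 at the transition state. For how far each bond has changed I need bond orders: the bond orders are of Wiberg's kind, in the IAO basis and the charges are IAO charges, at B3LYP-D3(BJ)/def2-SVP on the data set's geometries. The calculation gives a C9-C8 bond order of 0.71 at the transition state, a C6-C8 bond order of 0.30 and a C9-C3 bond order of 0.86. The fourth ring bond shows a C6-C3 bond order of 1.94. As shares of change: C9-C8 has made 67% of its change in bond order, and C6-C8 has made 71% of its change in bond order. For the bond to the formyl carbon, C9-C3 has made 22% of its change in bond order. Averaged, the three forming and breaking bonds have made 53% of their change in bond order on average. The calculation also gives a synchronicity of 0.71 at the transition state.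

Energies next, convention up front: what follows is electronic energy at B3LYP-D3/TZVP in the gas phase wherever nothing else is named, with each barrier counted from the reactant as the data set optimised it on its own. The saddle point and the energies, at B3LYP-D3/TZVP, come from the RGD1 data set, which assigned the saddle point to this reaction with a trained classifier and reports no path followed from it at a DFT level; ours, on the data set's geometries, are the bond orders and charges, at B3LYP-D3(BJ)/def2-SVP. The calculation gives a 99.1 kcal/mol barrier in electronic energy at B3LYP-D3/TZVP in the gas phase (above the reactant as the data set optimised it on its own). For the two sides it gives a reaction energy in electronic energy at B3LYP-D3/TZVP in the gas phase (between the molecules of the two sides, each as the data set optimised it on its own) that comes to 50.0 kcal/mol. For the way back it gives a reverse barrier of 49.1 kcal/mol in electronic energy at B3LYP-D3/TZVP in the gas phase (above the separate products, each as the data set optimised it on its own).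

Verdicts, item by item. On the barrier: the blind forecast of 62.0 kcal/mol for the barrier in electronic energy at B3LYP-D3/TZVP in the gas phase (above the reactant as the data set optimised it on its own) lies 37.1 kcal/mol under the calculated value. On the forming bond: the blind forecast of 2.00 Å for C9-C8 at the transition state is 0.30 Å longer than the calculated value. On the bond from C3 to the formyl carbon: the forecast of 2.05 Å for C9-C3 is 0.49 Å longer than the calculated value. On the position of the saddle point: the blind forecast that the transition state would be late does not hold: the saddle point is central.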